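On seeing `C=[C:9](C)[C:4](=O)[C:5](=C)[C:2](=O)O`, the forecaster pictured a rearrangement with fragmentation running through a cyclic array of C2, C5, C4 and C9. As drawn, the carboxyl carbon C2 sits on C5, C5 is joined to the ketone carbon C4, and C4 carries C9, which bears a methyl group and a methylene end. The products are `C=[C:9](C)[C:2](=O)O` and `C=[C:5]=[C:4]=O`. To reach them, C2-C9 forms, C2-C5 breaks and C4-C9 breaks, so the carboxyl group moves from one alkene carbon to the other and the ketone carbon leaves with C5.

The forecaster reasoned that making a cumulene out of a conjugated reactant should cost a great deal of energy. It reasoned that the step would therefore be strongly uphill, and that the transition state should lie late. The forecaster judged the carboxyl group to be a poor migrating group, since the orbital overlap in such a cyclic array was thought to be unfavourable. In the forecaster's view the ketone group could give no support to C5 while its own bond to C9 was being cut. The methyl group on C9 was expected to help only weakly. The forecaster concluded that the process would be a high-energy fragmentation, and that its barrier should be set accordingly. For the geometry the forecaster expected a moderately short new bond between C2 and C9, and it thought that the bond between C4 and C9 would be considerably stretched.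

The geometry comes before the energy. At the saddle point the reacting atoms form a ring of four atoms. The bond that closes this ring appears in the optimised structure as C2-C9 at 1.82 Å at the transition state, against C2-C9 at 1.49 Å at the product end of the path. The blind forecast of 2.15 Å for C2-C9 at the transition state came out 0.33 Å too long. The bond from the ketone carbon to the departing alkene carbon begins as C4-C9 at 1.51 Å at the reactant end of the path and is found as C4-C9 at 2.25 Å at the transition state. On this distance, the forecast of 2.05 Å for C4-C9 came out 0.20 Å too short. The third bond of the set is the old attachment of the carboxyl carbon, and here C4-C9 at the transition state, 2.25 Å, is longer than C2-C5, 1.55 Å.

How far each bond has come is a question of bond order; the bond orders are of Wiberg's kind, in the IAO basis and the charges are IAO charges, at B3LYP-D3(BJ)/def2-SVP. By that count C4-C9 has made 78% of its change in bond order at the transition state, and C2-C9 has made 56% of its change in bond order. For the old attachment, C2-C5 has made 16% of its change in bond order. In addition, on average the three forming and breaking bonds stand at 50% of their change in bond order. As to where the saddle point lies on the path: the blind forecast that the transition state would be late does not hold: this is a central transition state.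

What remains is the height of the climb. For the energies, the level is ωB97M-V/def2-TZVP//B3LYP-D3(BJ)/def2-SVP in the gas phase and the energies are given in electronic energy, unless something else is named; a barrier is counted from the minimum at the reactant end of the path. The two ends of the path are separated by a reaction energy in electronic energy between the minima at the two ends of the path at ωB97M-V/def2-TZVP//B3LYP-D3(BJ)/def2-SVP in the gas phase that comes to 37.5 kcal/mol. The calculation finds a barrier of 87.2 kcal/mol in electronic energy above the minimum at the reactant end of the path at ωB97M-V/def2-TZVP//B3LYP-D3(BJ)/def2-SVP in the gas phase. The blind forecast of 58.0 kcal/mol for the barrier in electronic energy above the minimum at the reactant end of the path at ωB97M-V/def2-TZVP//B3LYP-D3(BJ)/def2-SVP in the gas phase came out 29.2 kcal/mol too low.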